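`C[C:4](C)=[S+:3][O-:7].CC(C)(C)C[C:2]#[CH:1]`

Which bonds have to be made and which broken among the labelled atoms C1, C2, S3, C4 and O7 of this reaction: `C[C:4](C)=[S+:3][O-:7].CC(C)(C)C[C:2]#[CH:1]>>CC(C)(C)C[C:2]1=[CH:1][C:4](C)(C)[S:3][O:7]1`? As drawn, from left to right, this step is a 1,3-dipolar cycloaddition of a sulfine (a thiocarbonyl oxide) to an alkyne. You have two molecules on the left. `C[C:4](C)=[S+:3][O-:7]` is the sulfine: C4 carries two methyl groups and a double bond to S3, S3 bears the formal positive charge, and O7, bonded to S3, bears the formal negative charge. `[CH:1]#[C:2]CC(C)(C)C` is a terminal alkyne: C1 is its end carbon, with one hydrogen, and a triple bond joins C1 to C2. What stands on C2? A methylene group that carries a tert-butyl group. On the right stands one neutral molecule, `CC(C)(C)C[C:2]1=[CH:1][C:4](C)(C)[S:3][O:7]1`, with no formal charges and a five-membered ring of C1, C2, O7, S3 and C4. Now the new bonds. C4-C1 forms, joining the carbon with the two methyl groups to the end carbon of the alkyne. O7-C2 forms, joining the oxygen to the inner carbon of the alkyne. And what is gone? No bond vanishes outright in the drawing: the C4-S3 double bond drops to a single bond, and the C1-C2 triple bond drops to a double bond. In this class two molecules become one; the two reaction energies told here are taken between the separate, relaxed molecules of the two sides, as the product side's energy less the reactant side's; energies, geometries and harmonic frequencies alike come from B3LYP-D3(BJ)/def2-SVP, gas phase. A correction of +4.3 kcal/mol leads from this step's reaction energy of -60.1 kcal/mol in electronic energy to -55.8 kcal/mol with zero-point energy. The correction is a change in zero-point energy, the energy that every vibration keeps even at absolute zero: where two molecules join, part of their translation and rotation turns into new vibrations, which add to the product side's zero-point energy. Taking every class together, over 22,029 computed steps in which two molecules become one, none larger than 28 non-hydrogen atoms, the middle one of the corrections is +4.5 kcal/mol; four in five stay between +3.4 kcal/mol and +5.6 kcal/mol; so a step of no known class is estimated by its electronic reaction energy plus 4.5 kcal/mol, with 1.1 kcal/mol as the margin. That margin comes from the classes counted, most of them cycloadditions, and holds less often outside them. In this class by itself 679 steps are counted: a median correction of +4.3 kcal/mol, with four in five from +3.8 kcal/mol to +4.8 kcal/mol; the step told here stands inside that range. The finer rule puts the reaction energy with zero-point energy of a further step of the class at its electronic reaction energy plus 4.3 kcal/mol, margin 0.5 kcal/mol (how far that range reaches from its median); neither margin says how accurate a reaction energy is at this level: each measures the spread of the correction. For this step the coarser estimate is -55.6 kcal/mol, the computed value -55.8 kcal/mol: 0.2 kcal/mol away, inside the coarser rule's margin of 1.1 kcal/mol. The class's rule on this step: -60.1 kcal/mol plus 4.3 kcal/mol gives -55.8 kcal/mol, which is the computed value to the tenth; the nearer estimate is the class's. A basis as small as def2-SVP describes oxidised sulfur poorly. This step's electronic reaction energy is better taken from ωB97M-V/def2-TZVP, which on the same geometries gives -48.5 kcal/mol.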